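A: Start with the drawings, `C[C:5]1=[C:11](c2ccc([N+](=O)[O-])cc2)[CH2:4][CH:1]=[CH:7][CH2:8]1` and `CC1=C(O[Si](C)(C)C)CC=CC1`. Each is a six-membered carbon ring with two ring double bonds and two saturated ring carbons.

B: Which atoms react?

A: C4 gives up H4 and C8 gives up H8: H4-C4 breaks, C8-H8 breaks and H4-H8 forms. The drawn double bonds are C11-C5 and C7-C1, and they stand between those two carbons, one on each side of the ring. C5 carries a methyl group and stands next to C8. C11 stands next to C4 and carries the group that varies.

B: So the change sits on neither carbon that loses hydrogen?

A: Right. It sits on C11, next to C4. One member has a 4-nitrophenyl group there, bound through a ring carbon. The other has a trimethylsiloxy group, bound through oxygen.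

B: What would one expect from that?

A: The forecaster reasoned that the ring would have to hand electron density into the forming H4-H8. It argued that the oxygen lone pair of the trimethylsiloxy group would feed the C11-C5 double bond and ease that transfer. It thought that the 4-nitrophenyl group would pull density the wrong way and lock conjugation into the reactant. It concluded that the trimethylsiloxy member should have the lower barrier, and it guessed the size of the gap.

B: The barriers, then.

A: Unless something else is named, an energy here is an electronic energy at ωB97M-V/def2-TZVP on geometries from B3LYP-D3(BJ)/def2-SVP in the gas phase, and a barrier is counted from the reactant at its lowest located minimum. The blind forecast that the trimethylsiloxy member would have the lower barrier does not hold: the barrier in electronic energy above the reactant at its lowest located minimum at ωB97M-V/def2-TZVP//B3LYP-D3(BJ)/def2-SVP in the gas phase for the trimethylsiloxy member, 51.1 kcal/mol, is higher than that for the 4-nitrophenyl member, 49.8 kcal/mol. As for the gap, the blind forecast of 1.5 kcal/mol for the gap by which the trimethylsiloxy member would lie below the other, both barriers taken in electronic energy above the reactant at its lowest located minimum at ωB97M-V/def2-TZVP//B3LYP-D3(BJ)/def2-SVP in the gas phase, came out 2.8 kcal/mol too large.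

B: Set the two barriers side by side.

A: The barrier in electronic energy above the reactant at its lowest located minimum at ωB97M-V/def2-TZVP//B3LYP-D3(BJ)/def2-SVP in the gas phase of the trimethylsiloxy member lies 1.3 kcal/mol above that of the 4-nitrophenyl member.

B: Now the saddle points. The group stands next to C4, and C8 is the other carbon losing hydrogen. How do H4-C4 and C8-H8 stand in each member?

A: By bond order is meant the Wiberg bond order in the IAO basis, at B3LYP-D3(BJ)/def2-SVP. C8-H8 and H4-C4 are about equally far along at the transition state of the 4-nitrophenyl member, and C8-H8 and H4-C4 are about equally far along at the transition state of the trimethylsiloxy member.

B: And H4-H8, the bond that forms, with those two at its side?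

A: The two members are about the same in the mean share of their change in bond order that the three forming and breaking bonds have made, the share of its change in bond order that H4-H8 has made, the share of its change in bond order that H4-C4 has made, the share of its change in bond order that C8-H8 has made and the synchronicity, all at the transition state.

B: Where does the saddle point stand on the path?

A: The transition state is central in both members.

B: What do the steps end in?

A: Each ring ends as a benzene ring, `Cc1ccccc1-c1ccc([N+](=O)[O-])cc1` in one member and `Cc1ccccc1O[Si](C)(C)C` in the other, beside `[H][H]`. Set against each other, the reaction energy in electronic energy between the separate, relaxed molecules of the two sides at ωB97M-V/def2-TZVP//B3LYP-D3(BJ)/def2-SVP in the gas phase for the 4-nitrophenyl member, 1.8 kcal/mol, and that for the trimethylsiloxy member, 2.0 kcal/mol, are about the same.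

B: And the two barriers on the method that made the geometries?

A: The barrier in electronic energy above the reactant at its lowest located minimum at B3LYP-D3(BJ)/def2-SVP in the gas phase for the 4-nitrophenyl member, 45.6 kcal/mol, is lower than that for the trimethylsiloxy member, 47.5 kcal/mol.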